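The starting material is a five-membered ring holding a ring oxygen, a ring nitrogen that carries a hydrogen, a carbonyl carbon between them and a carbon-carbon double bond on the opposite side. The product is a three-membered lactone bearing an imine side chain. The labelled reaction is `O=[c:7]1o[cH:4][cH:2][nH:3]1>>[H]/[N:3]=[CH:2]/[C@@H:4]1O[C:7]1=O`. C7-C4 forms and C7-N3 breaks.

The IAO charges on the labelled atoms, at B3LYP-D3(BJ)/def2-SVP, in e, each at the reactant end of the path, at the transition state and at the product end: C7 0.55, 0.61, 0.55; N3 -0.31, -0.43, -0.39; C2 -0.11, 0.04, 0.03; C4 0.00, -0.16, -0.02.

C4 is the ring carbon next to the ring oxygen, and in the product it is the carbon of the small lactone ring that carries the imine group; C4 is more negative at the transition state than at either end of the path: by 0.16 e than at the reactant end, by 0.14 e than at the product end. C2 is its neighbour, the carbon bonded to nitrogen that ends up as the imine carbon, and among the labelled atoms C2 has become more positive by 0.15 e on the way to the transition state, more than any other.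

The Wiberg bond orders (IAO basis, at B3LYP-D3(BJ)/def2-SVP) of the bonds that change, again at the reactant end of the path, the transition state and the product end: C7-C4 0.02, 0.38, 0.89; C7-N3 1.13, 0.36, 0.03; N3-C2 1.11, 1.65, 1.97; C2-C4 1.74, 1.28, 1.01.

C7 is the carbonyl carbon, attached to the ring nitrogen in the starting ring and to carbon in the lactone. For the two bonds at this carbonyl carbon the calculation finds that among the bonds that form or break the one furthest along at the transition state is C7-N3, which breaks, at 70% of its change in bond order; the one least far along is C7-C4, which forms, at 41%. In the mode that belongs to the single imaginary frequency of 705i cm-1 at the transition state, C7-C4 has the largest share of the stretching of the two forming and breaking bonds: 61%. Added up over the changing bonds that end at one atom, the Wiberg orders at the reactant end of the path, at the transition state and at the product end come to: C4 (C7-C4 and C2-C4): 1.76, 1.66, 1.90, lowest at the transition state; C2 (N3-C2 and C2-C4): 2.85, 2.93, 2.98, at the transition state neither lowest nor highest by as much as 0.10. Lowest at the transition state, by 0.10 or more against both ends, in 95, neither lowest nor highest by that much in 5, highest in 0: that is how the sum of the orders of an atom's changing bonds stands in every 100 labelled atoms, in the steps computed for this set as this one was, that have two or more such bonds and are more negative at the transition state than at either end of the path; C4 is among the 95 with the lowest sum at the transition state.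

For the carbonyl carbon to change its partner from nitrogen to carbon, through a ring of four reacting atoms at the transition state, the computed price is a barrier of 83.9 kcal/mol in electronic energy above the minimum at the reactant end of the path at ωB97M-V/def2-TZVP//B3LYP-D3(BJ)/def2-SVP in the gas phase.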